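On seeing two copies of the same cumulene on the board, the forecaster thought of polarity. It reasoned that the central carbon of each molecule should be the electrophilic site. The forecaster argued that the methyl-bearing carbon of one molecule would attack the central carbon of the other, and that the oxygen of the attacked molecule would then become alkoxide-like. The carbon-carbon contact was therefore expected to be the tighter one at the saddle point, and the carbon-oxygen contact was expected to remain long there. For the barrier, the forecaster reasoned that both cumulenes would have to bend and give up conjugation, and that this cost should be felt in the climb from the complex. The forecaster judged that one bond would be partway made while the other would hardly have started, and it concluded that the transition state would be central.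

Now let us draw what we have. The whole step is `C[CH:8]=[C:4]=O.CC=[C:5]=[O:1]>>C/C=[C:5]1\[C@@H:8](C)[C:4](=O)[O:1]1`, and partner A is `CC=C=O`, which bears C4 and C8, and partner B is `CC=C=O`, which bears O1 and C5. From the drawing we read that C8-C5 forms and C4-O1 forms, so a four-membered lactone closes, with an exocyclic double bond kept on the carbon that was the centre of one cumulene. In the drawn product C8-C4 drops to a single bond, and so does C5-O1, which drops to a single bond inside the ring. That is all the drawing tells us; we go on to the geometry of the saddle point.

We take the carbon-carbon contact to begin with. The optimised saddle point has C8-C5 measuring 1.64 Å at the transition state, against C8-C5 measuring 1.52 Å at the product end of the path. The blind forecast of 2.05 Å for C8-C5 at the transition state was 0.41 Å too long.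

Next we look across the ring at the oxygen. Here the calculation finds C4-O1 measuring 2.42 Å, and the ring ends up with C4-O1 measuring 1.39 Å at the product end of the path. On this second distance, the blind forecast of 2.60 Å for C4-O1 at the transition state was 0.18 Å too long.

Lengths are one measure; we also want to know how much bonding sits in each contact. A word on definitions: by bond order is meant the Wiberg bond order in the IAO basis, by charge the IAO charge, at B3LYP-D3(BJ)/def2-SVP. With that settled, the bond order of C4-O1 at the transition state, 0.15, is smaller than that of C8-C5, 0.73. The two bonds that were double in the cumulenes appear as C8-C4 with a bond order of 1.17 at the transition state and C5-O1 with a bond order of 1.42. Counted as shares of the whole change, C8-C5 has made 74% of its change in bond order, whereas C4-O1 has made 15% of its change in bond order. As for the course of the path, the path runs in one stage, and along the path C4-O1 lags behind C8-C5. On average the two forming bonds stand at 44% of their change in bond order at the transition state. Where that places the saddle point: the blind forecast that the transition state would be central holds: the saddle point is central.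

Let us follow the electrons as well. In the calculation partner A has given up 0.45 e of charge at the transition state. On the oxygen we see a charge of -0.29 e on O1 at the reactant end of the path and then a charge of -0.56 e on O1 at the transition state. On the carbon it has to reach we see a charge of 0.42 e on C4 at the reactant end of the path and then a charge of 0.54 e on C4 at the transition state.

Now we can ask how high the climb is, and for that we fix our convention: unless something else is named, an energy here is an electronic energy at ωB97M-V/def2-TZVP on geometries from B3LYP-D3(BJ)/def2-SVP in the gas phase, and a barrier is counted from the complex of the two partners. What does it cost to bend the two molecules? The 14.2 kcal/mol of electronic energy to distort partner A, the 33.8 kcal/mol of electronic energy to distort partner B and the electronic interaction energy of -28.8 kcal/mol between them add up to the barrier of 19.2 kcal/mol in electronic energy above the separated molecules at B3LYP-D3(BJ)/def2-SVP in the gas phase. The medium is the next thing we can vary on the board: going from the gas phase to the SMD (solvation model based on density) continuum model of toluene at B3LYP-D3(BJ)/def2-SVP, in electronic energy, lowers the barrier, counted from the separated molecules, by 2.3 kcal/mol, and going from the gas phase to the SMD (solvation model based on density) continuum model of acetonitrile at B3LYP-D3(BJ)/def2-SVP, in electronic energy, lowers the barrier, counted from the separated molecules, by 6.3 kcal/mol. At the far end of the path the lactone sits at a reaction energy of -29.2 kcal/mol in electronic energy between the minima at the two ends of the path at ωB97M-V/def2-TZVP//B3LYP-D3(BJ)/def2-SVP in the gas phase. That leaves the climb itself, for which the computed result is a barrier in electronic energy above the complex of the two partners at ωB97M-V/def2-TZVP//B3LYP-D3(BJ)/def2-SVP in the gas phase that comes to 24.3 kcal/mol. The blind forecast of 27.0 kcal/mol for the barrier in electronic energy above the complex of the two partners at ωB97M-V/def2-TZVP//B3LYP-D3(BJ)/def2-SVP in the gas phase was 2.7 kcal/mol too high.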